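`C[Si](C)(C)[N:7]=[N+:5]=[N-:2].C/[CH:3]=[CH:4]\C=O`

Start with what hangs where. N7, at one end of the azide, carries the trimethylsilyl group; N2 at the other end is bare, with N5 between them. On the alkene, C3 bears a methyl group and C4 bears the aldehyde group, the two cis across C3-C4. The full step: `C[Si](C)(C)[N:7]=[N+:5]=[N-:2].C/[CH:3]=[CH:4]\C=O>>C[Si](C)(C)[N:7]1[N:5]=[N:2][C@@H:4](C=O)[C@H:3]1C`. The new bonds are N7-C3 and N2-C4, and C3-C4 drops to a single bond, as does N7-N5. The product holds a five-membered ring. As drawn, from left to right, this step is a 1,3-dipolar cycloaddition of an azide to an alkene.

The forecaster reasoned that the aldehyde pulls electron density out of the alkene and narrows the orbital gap to the azide. That should put the barrier below that of a plain alkene. The forecaster thought that the linear azide must bend, so the climb should stay demanding. The cis methyl and aldehyde groups should also be forced into an eclipsed relationship in the forming ring, which should nudge the barrier up a little. The forecaster reasoned that trading pi bonds for sigma bonds should make the step strongly downhill. Relieving the higher energy of the cis alkene should add to that.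

So how high is the climb? What follows is electronic energy at ωB97M-V/def2-TZVP on geometries from B3LYP-D3(BJ)/def2-SVP in the gas phase, with each barrier counted from the separated molecules, wherever nothing else is named. The calculation finds a barrier that comes to 18.9 kcal/mol in electronic energy above the separated molecules at ωB97M-V/def2-TZVP//B3LYP-D3(BJ)/def2-SVP in the gas phase. On the height of the climb: the blind forecast of 21.0 kcal/mol for the barrier in electronic energy above the separated molecules at ωB97M-V/def2-TZVP//B3LYP-D3(BJ)/def2-SVP in the gas phase came out 2.1 kcal/mol too high.

Now walk through the kinds of energy for this one saddle point. Next on the ladder is a barrier that comes to 20.1 kcal/mol in electronic energy with zero-point energy above the separated molecules at ωB97M-V/def2-TZVP//B3LYP-D3(BJ)/def2-SVP in the gas phase. Enthalpy brings a barrier that comes to 19.5 kcal/mol in enthalpy above the separated molecules at ωB97M-V/def2-TZVP//B3LYP-D3(BJ)/def2-SVP in the gas phase. The step to free energy arrives at a barrier that comes to 33.7 kcal/mol in free energy (harmonic, 1 atm) above the separated molecules at ωB97M-V/def2-TZVP//B3LYP-D3(BJ)/def2-SVP in the gas phase. Then come the low modes, with a barrier that comes to 34.0 kcal/mol in free energy (low modes after Grimme, 1 atm) above the separated molecules at ωB97M-V/def2-TZVP//B3LYP-D3(BJ)/def2-SVP in the gas phase. The standard state is the reference at which each species is counted in a free energy: a fixed pressure for a gas, a fixed molarity for a dissolved species. Switching that reference, the saddle point stands at a barrier that comes to 31.8 kcal/mol in free energy (harmonic, 1 M) above the separated molecules at ωB97M-V/def2-TZVP//B3LYP-D3(BJ)/def2-SVP in the gas phase. The low-mode counterpart is a barrier that comes to 32.2 kcal/mol in free energy (low modes after Grimme, 1 M) above the separated molecules at ωB97M-V/def2-TZVP//B3LYP-D3(BJ)/def2-SVP in the gas phase.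

Seen from the level of the geometry, going from electronic energy to electronic energy with zero-point energy at B3LYP-D3(BJ)/def2-SVP in the gas phase raises the barrier, counted from the separated molecules, by 1.2 kcal/mol. Likewise, going from electronic energy to enthalpy at B3LYP-D3(BJ)/def2-SVP in the gas phase moves the barrier, counted from the separated molecules, by 0.6 kcal/mol: the two values count as about the same. For the last kind on the ladder, going from electronic energy to free energy (low modes after Grimme, 1 M) at B3LYP-D3(BJ)/def2-SVP in the gas phase raises the barrier, counted from the separated molecules, by 13.3 kcal/mol.

Then keep the geometries and swap the method. Level after level on the same structures (the saddle point and the minima on both sides, from B3LYP-D3(BJ)/def2-SVP), the barrier in electronic energy above the separated molecules in the gas phase reads 13.8 kcal/mol at B3LYP-D3(BJ)/def2-SVP, 12.8 kcal/mol at B3LYP-D3(BJ)/6-31G(d), 15.8 kcal/mol at M06-2X/6-31G(d), 16.7 kcal/mol at PBE0-D3(BJ)/def2-TZVP and 18.9 kcal/mol at ωB97M-V/def2-TZVP. For the first swap, in electronic energy in the gas phase, the change from B3LYP-D3(BJ)/def2-SVP to B3LYP-D3(BJ)/6-31G(d)//B3LYP-D3(BJ)/def2-SVP moves the barrier, counted from the separated molecules, by 1.0 kcal/mol: the two values count as about the same. Next, in electronic energy in the gas phase, the change from B3LYP-D3(BJ)/def2-SVP to M06-2X/6-31G(d)//B3LYP-D3(BJ)/def2-SVP raises the barrier, counted from the separated molecules, by 2.0 kcal/mol. The third swap is this: in electronic energy in the gas phase, the change from B3LYP-D3(BJ)/def2-SVP to PBE0-D3(BJ)/def2-TZVP//B3LYP-D3(BJ)/def2-SVP raises the barrier, counted from the separated molecules, by 2.9 kcal/mol.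

Last, where the step leads. The path ends with a reaction energy that comes to -7.7 kcal/mol in electronic energy between the minima at the two ends of the path at B3LYP-D3(BJ)/def2-SVP in the gas phase. The calculation adds a reaction energy that comes to -15.3 kcal/mol in electronic energy between the minima at the two ends of the path at ωB97M-V/def2-TZVP//B3LYP-D3(BJ)/def2-SVP in the gas phase. The step closes on a reaction energy that comes to -21.6 kcal/mol in electronic energy between the separate, relaxed molecules of the two sides at ωB97M-V/def2-TZVP//B3LYP-D3(BJ)/def2-SVP in the gas phase. The blind forecast of -32.0 kcal/mol for the reaction energy in electronic energy between the separate, relaxed molecules of the two sides at ωB97M-V/def2-TZVP//B3LYP-D3(BJ)/def2-SVP in the gas phase came out 10.4 kcal/mol too low.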